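`C(=C1/SC(=O)N(C1=O)CC(CC)CC)/c1c([c:6]c(OC[CH:4]=[CH2:1])c(c1)Br)O`

The bonds to look at are C4-C6 and C1-C4, in `C(=C1/SC(=O)N(C1=O)CC(CC)CC)/c1c([c:6]c(OC[CH:4]=[CH2:1])c(c1)Br)O>>C1Oc2c(cc(c([c:6]2[C@@H:4]1[CH2:1])O)/C=C1\SC(N(C1=O)CC(CC)CC)=O)Br`. C4-C6 forms. C1-C4, drawn double in the reactant, turns into a single bond. This is a five-membered ring closure by an aryl radical on an allyl group.

What sits on the reacting atoms? C6 is a carbon of the benzene ring that carries neither hydrogen nor substituent, and it is drawn as the radical centre. One ring neighbour of C6 bears the hydroxyl group; the other bears the oxygen of the allyl group. Bromine stands on the next ring carbon beyond that oxygen-bearing carbon. C4 is the inner alkene carbon, joined through a methylene group to the same oxygen, and C1 is the terminal methylene carbon.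

What does the product look like as drawn? C4 now carries C6, C1, a hydrogen and the methylene group next to oxygen. C1 is drawn as a methylene radical hanging on the new ring.

How long are the two bonds at the transition state? The computed structure shows C4-C6 of length 2.34 Å in the transition structure, beside C1-C4 at 1.34 Å at the transition state. Against these stands C1-C4 measuring 1.32 Å at the path's start. The other side of the step has C1-C4 of length 1.48 Å at the end of the path, with C4-C6 of length 1.51 Å at the end of the path.

How large is the barrier, and how far down does the step lie? A neural network potential named OrbMol v2 provided energies and structures. Here, counting starts at the reactant-side minimum, in gas-phase electronic energy. The ring closure has a 1.3 kcal/mol barrier. For the step as a whole, the computation finds a -36.4 kcal/mol reaction energy, between the path's two minima. The barrier rests on a single starting conformer. The potential mimics ωB97M-V with def2-TZVPD.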